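`O=[C:7]=[CH:8]Br.CCOC[CH:4]=[O:9]`

Start with what the drawings show. Bromine sits on C8, the end carbon of `O=[C:7]=[CH:8]Br`, and C7 next to it carries a doubly bonded oxygen. In `CCOC[CH:4]=[O:9]`, C4 is the aldehyde carbon, double-bonded to O9, and next to C4 stands a methylene group that carries the ethoxy group. The product `CCOC[C@H:4]1[O:9][C:7](=O)[C@H:8]1Br` has a four-membered ring. Two bonds form, C8-C4 and C7-O9, and the bonds C8-C7 and C4-O9 each drop to a single bond.

The drawings say what changes, yet they leave open how it happens. From these structures one would expect C7 to be strongly electrophilic, and the bromine on C8 should sharpen that. The forecaster reasoned that O9 would be the nucleophile and that C7-O9 should therefore develop ahead of C8-C4. The forecaster concluded that the path would run in two stages: oxygen-to-carbon bonding, then ring closure at C8-C4. The forecaster pictured C7-O9 ahead of C8-C4 at the transition state and concluded that it would sit midway in structure. The forecaster thought that the aldehyde oxygen would be a weak nucleophile and that charge separation would be costly. It expected the bromine to help by lowering the acceptor orbital of the ketene.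

What has to be known now is what happens along the path itself, and that needs terms fixed in advance. For the energies, unless something else is named, an energy here is an electronic energy at B3LYP-D3(BJ)/def2-SVP in the gas phase, and a barrier is counted from the complex of the two partners. For the bonds, bond orders are Wiberg bond orders in the IAO basis.

Where on the path does the top lie? The transition state comes at 29% of the stretch of the path in which the bonds change. The thing to inspect at that top is the pair of bonds that form. 29% into the stretch of the path in which the bonds change, the electronic energy at B3LYP-D3(BJ)/def2-SVP in the gas phase stands at 22.4 kcal/mol above the complex of the two partners; C8-C4 is 2.40 Å long (bond order 0.25), C7-O9 is 1.73 Å long (0.48). One more thing must be asked of this point: where does it stand among the bond changes? The blind forecast that the transition state would be central does not hold: judged by how far the bond changes have come, the transition state is early.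

How high is the top, and does the height depend on the method? The climb comes out as a 22.4 kcal/mol barrier in electronic energy above the complex of the two partners at B3LYP-D3(BJ)/def2-SVP in the gas phase. Beside it stands a 25.8 kcal/mol barrier in electronic energy above the complex of the two partners at ωB97M-V/def2-TZVP//B3LYP-D3(BJ)/def2-SVP in the gas phase. A check on the height is then due. The blind forecast of 24.0 kcal/mol for the barrier in electronic energy above the complex of the two partners at B3LYP-D3(BJ)/def2-SVP in the gas phase lies 1.6 kcal/mol over the calculated value and counts as a hit.

The next place to look is the product side of the path, where the same two bonds can be read again. 75% into the stretch of the path in which the bonds change, the electronic energy at B3LYP-D3(BJ)/def2-SVP in the gas phase stands at 3.4 kcal/mol below the complex of the two partners; C8-C4 is 1.69 Å long (bond order 0.89), C7-O9 is 1.40 Å long (0.95).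

What of the shape of the whole path? The blind forecast that the path would run in two stages does not hold: the path has a single stage.

One question remains, and it needs its own measure: at what point on the path does each new bond reach the middle of its change? C7-O9 reaches half of its change at 31% of the stretch of the path in which the bonds change, and C8-C4 reaches half of its change at 41% of that stretch. On the sequence itself, the blind forecast that C7-O9 would change before C8-C4 along the path has the numbers leaning its way: they put C7-O9 ahead, though not by enough on every measure for a firm call.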